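`CO[CH2:1][C:7][Cl:9]`

H1-C7 and H1-C1 are the bonds to make and break in `CO[CH2:1][C:7][Cl:9]>>CO/[CH:1]=[CH:7]/[Cl:9]`. As drawn, from left to right, this step is a 1,2-shift of hydrogen in a singlet carbene. The left side, `CO[CH2:1][C:7][Cl:9]`, is methoxymethyl chlorocarbene, with C7 as the carbene carbon and C1 as the methylene carbon beside it. The right side, `CO/[CH:1]=[CH:7]/[Cl:9]`, is an alkene with a methoxy group on one carbon and a chlorine on the other. On the product side, H1-C7 is the new bond, and it puts a hydrogen on C7, which has none on the left. H1-C1 is gone, and C1 keeps one hydrogen of its two. C1-C7 rises to a double bond. The chlorine Cl9 is on the carbon that receives H1, and the methoxy group is on the carbon that gives it up. As drawn, these two groups stand trans across C1-C7 on the product side. The level is B3LYP-D3(BJ)/def2-SVP in the gas phase, for geometries and harmonic frequencies too; each reaction energy is the difference between the reactant and the product, each at its lowest located minimum: what the product side has, less what the reactant side has; throughout this class one molecule becomes another. A correction of +1.8 kcal/mol leads from this step's reaction energy of -64.0 kcal/mol in electronic energy to -62.2 kcal/mol with zero-point energy. Every vibration keeps some energy even at absolute zero, its zero-point energy; no molecule is gained or lost here, so the correction reflects stiffer or softer vibrations, not more or fewer of them. Taking every class together, over 14,077 computed steps in which one molecule becomes another, none larger than 26 non-hydrogen atoms, the median of the corrections is 0.0 kcal/mol and four in five fall between -0.9 kcal/mol and +1.8 kcal/mol; where no class is known, nothing is added to the electronic reaction energy; keep a margin of 1.8 kcal/mol. In this class by itself 117 steps are counted: a median correction of +1.6 kcal/mol, with four in five from +0.8 kcal/mol to +2.0 kcal/mol; this step's own correction lies inside that range. On a further step of the class the estimate of the reaction energy with zero-point energy is its electronic reaction energy plus 1.6 kcal/mol, give or take 0.8 kcal/mol, that range's farthest reach from its median; a margin here is on the correction alone, not on the reaction energy's own accuracy. On this step the coarser rule adds nothing: -64.0 kcal/mol against -62.2 kcal/mol computed, 1.8 kcal/mol apart, inside the coarser rule's margin of 1.8 kcal/mol. Worked with the class's median, -64.0 kcal/mol plus 1.6 kcal/mol comes to -62.4 kcal/mol, 0.2 kcal/mol from the computed -62.2 kcal/mol, inside the class's margin of 0.8 kcal/mol; here the class's rule comes nearer.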